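`C/[N+:7]([O-:4])=[CH:5]/c1ccc(F)cc1.C[C:9]#[CH:1]>>C[N:7]1[O:4][C:9](C)=[CH:1][C@H:5]1c1ccc(F)cc1`

`C/[CH:5]=[N+:7](/C)[O-:4].C[C:9]#[CH:1]>>C[C@H:5]1[N:7](C)[O:4][C:9](C)=[CH:1]1`

Each of the two reactions drawn here, read from left to right, is a 1,3-dipolar cycloaddition of a nitrone to an alkyne.

One group is changed between the two drawings: C5 of the nitrone carries a 4-fluorophenyl ring in the 4-fluorophenyl member and a methyl group in the methyl member. That group sits directly on a reacting atom: C5 gains a bond in the cycloaddition. The rest of the nitrone is the same in both members: a chain of C5, N7 and O4, with a double bond from C5 to N7, a positive charge on N7, a negative charge on O4, a methyl group on N7 and one hydrogen on C5. The alkyne is the same too: a triple bond from C1 to C9, with a hydrogen on C1 and a methyl group on C9. Two new bonds form in both members, C5-C1 and O4-C9. As drawn, no bond breaks outright. The C5-N7 double bond drops to a single bond, and the C1-C9 triple bond drops to a double bond. Each product is a five-membered ring that runs N7, O4, C9, C1, C5 and back to N7. The charges on N7 and O4 are gone, and N7 keeps its methyl group. C9 keeps its methyl group and C1 its hydrogen. C5 is now a ring carbon with one drawn configuration, bearing a hydrogen and the 4-fluorophenyl ring or the methyl group of its member.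

A gap is called only where it is larger than 1.0 kcal/mol; the zero of both barriers is the separated molecules; the barriers are told at B3LYP-D3(BJ)/def2-SVP, in the gas phase, all of them; one set of geometries, from B3LYP-D3(BJ)/def2-SVP, serves both kinds of energy, and the harmonic frequencies come from there too; a zero-point-corrected energy holds the electronic energy and the zero-point energy of the harmonic vibrations. The 4-fluorophenyl member comes to a barrier of 12.0 kcal/mol in electronic energy, the methyl member to one of 9.9 kcal/mol: the methyl member has the lower one, by 2.1 kcal/mol. In the zero-point-corrected energy, the 4-fluorophenyl member has a barrier of 13.0 kcal/mol and the methyl member one of 11.3 kcal/mol; between the two lies a gap of 1.7 kcal/mol, the methyl member being the lower. Going from electronic energy to the zero-point-corrected energy, the barrier of the 4-fluorophenyl member moves by +1.0 kcal/mol, that of the methyl member by +1.4 kcal/mol: the gap (the methyl member's barrier less the 4-fluorophenyl member's) goes from -2.1 kcal/mol to -1.7 kcal/mol and so moves by 0.4 kcal/mol. For the 266 pairs counted in this class, which 274 reactions make up, the same change of the kind of energy moves a barrier by 1.2 kcal/mol in the median and a pair's gap by 0.1 kcal/mol, sizes without sign; eight of ten gaps move by 0.3 kcal/mol or less; among the 183 pairs with a called gap in electronic energy the order is the same in the zero-point-corrected energy for 178, the other way round for none and too close to call for 5; this pair is one of those counted. As for a further pair of this class, carry the gap over from electronic energy to the zero-point-corrected energy unchanged and allow 0.3 kcal/mol, which covers eight cases of ten; a single barrier is another matter: its median move, 1.2 kcal/mol, is at least twice the gap's, 0.1 kcal/mol; how true the harmonic treatment is lies outside these numbers. Worked on this pair: a move of 0.4 kcal/mol, beyond the 0.3 kcal/mol that eight of ten keep; the methyl member has the lower barrier in electronic energy and in the zero-point-corrected energy alike: the order holds.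

How often such an estimate holds was counted on some computed cases of the class; for further cases it may hold less often.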